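Here is the problem as it is set. Take the step `C[CH:3]=[CH2:7].C[CH:6](O)[NH2:2]>>[H]/[N:2]=[C:6](\C)O.C[CH2:3][CH3:7]`, in which `CC(N)O` hands two hydrogen atoms to `C=CC`. How high is the barrier, and where between the two sides does the transition state stand? On the convention, energies are given in electronic energy at B3LYP-D3/TZVP in the gas phase, unless something else is named, and a barrier is counted from the separate reactants, each as the data set optimised it on its own. The energies are the RGD1 data set's own, at B3LYP-D3/TZVP; the set assigned the saddle point to this reaction with a trained classifier and reports no path followed from it at a DFT level; bond orders and charges are ours, at B3LYP-D3(BJ)/def2-SVP on the data set's geometries.

Now the solution, and you begin with the drawn structures. What does each reactant bring? Propene brings the double bond C3-C7, with a methyl group on C3. The other reactant has C6 at its middle, and C6 carries a methyl group, a hydroxyl group, the hydrogen H6 and the nitrogen N2, which in turn holds H2.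

Which bonds change? H6-C6 breaks and H2-N2 breaks. C3-H6 forms and C7-H2 forms. C6-N2 rises to a double bond, and C3-C7 drops to a single bond. Count the atoms involved: C6, H6, C3, C7, H2 and N2 form a ring of six at the transition state.

How high would you put the barrier from the structures alone? The forecaster reasoned that the lone pairs of the hydroxyl group and of the nitrogen should make H6 fairly easy to release. It reasoned that the new double bond to nitrogen should keep the energy balance from being strongly unfavourable. The forecaster argued that nothing further would push the transfer, and that propene should behave as an ordinary alkene. The calculation gives a 41.7 kcal/mol barrier in electronic energy at B3LYP-D3/TZVP in the gas phase (above the separate reactants, each as the data set optimised it on its own). On that figure, the blind forecast of 40.0 kcal/mol for the barrier in electronic energy at B3LYP-D3/TZVP in the gas phase (above the separate reactants, each as the data set optimised it on its own) came out 1.7 kcal/mol too low, which counts as a hit.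

What of the two sides themselves? For the balance the calculation gives a reaction energy of -18.8 kcal/mol in electronic energy at B3LYP-D3/TZVP in the gas phase (between the molecules of the two sides, each as the data set optimised it on its own). For the way back it gives a 60.5 kcal/mol reverse barrier in electronic energy at B3LYP-D3/TZVP in the gas phase (above the separate products, each as the data set optimised it on its own).

Next you ask how stretched the two breaking bonds are at the saddle point. The forecaster thought that the bond from carbon to hydrogen would be the harder one to stretch. It expected both breaking bonds to be stretched beyond their normal lengths yet still partly bonded. The calculation gives H6-C6 measuring 1.43 Å at the transition state and H2-N2 measuring 1.20 Å. For the bond at carbon, the forecast of 1.40 Å for H6-C6 came out 0.03 Å too short, which counts as a hit. For the bond at nitrogen, the forecast of 1.30 Å for H2-N2 came out 0.10 Å too long, which counts as a hit. The two new bonds belong in the same picture: C7-H2 at the transition state, 1.50 Å, is longer than C3-H6, 1.31 Å.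

How far has each bond come? Lengths of different kinds of bond are awkward to set against each other, and bond orders serve you here; charges are IAO charges and bond orders are Wiberg bond orders in the IAO basis, at B3LYP-D3(BJ)/def2-SVP on the data set's geometries. On the pair of breaking bonds: H6-C6 stands at 58% of its change in bond order at the transition state, and H2-N2 stands at 37% of its change in bond order. On the pair of new bonds: C3-H6 stands at 56% of its change in bond order, and C7-H2 stands at 36% of its change in bond order. Setting the hydrogen at carbon against the one at nitrogen, at the transition state, H2-N2 is less advanced than H6-C6. So the forecaster's guess that the bond from carbon to hydrogen would be the harder one to stretch did not hold. On the alkene side, at the transition state, C3-H6 is further along than C7-H2. The two remaining bonds of the ring appear as C6-N2 with a bond order of 1.33 at the transition state and C3-C7 with a bond order of 1.32.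

Where does that place the transition state as a whole? Over the ring, the four forming and breaking bonds have made 47% of their change in bond order on average, and the saddle point is central.

In short: a barrier of 41.7 kcal/mol in electronic energy at B3LYP-D3/TZVP in the gas phase (above the separate reactants, each as the data set optimised it on its own); a central transition state.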